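Question: in `CO[c:4]1[cH:2][cH:9]o[cH:5]1.CC[CH:1]=[O:3]>>CC[C@H:1]1[C@H:5]2O[C@H:9]([CH:2]=[C:4]2OC)[O:3]1`, which of the two new bonds has come furthest at the transition state, the carbon-carbon bond from the furan carbon beside the methoxy-bearing carbon to the aldehyde carbon, or the carbon-oxygen bond from the other furan carbon next to the ring oxygen to the aldehyde oxygen?

Answer: the drawing shows a furan with a methoxy group, `CO[c:4]1[cH:2][cH:9]o[cH:5]1`, and propanal, `CC[CH:1]=[O:3]`, joined to the bicyclic acetal `CC[C@H:1]1[C@H:5]2O[C@H:9]([CH:2]=[C:4]2OC)[O:3]1`. C5-C1 forms and C9-O3 forms. For the furan and the aldehyde, the reactant end of the path is one complex in which the two partners lie side by side.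

Reactant end of the path, transition state, product end: in that order, the Wiberg orders (IAO basis, at B3LYP-D3(BJ)/def2-SVP) of the bonds that change: C5-C1 0.00, 0.60, 0.94; C9-O3 0.00, 0.33, 0.91; C4-C2 1.21, 1.48, 1.74; C5-C4 1.54, 1.14, 0.97; C2-C9 1.61, 1.29, 0.98; C1-O3 1.91, 1.35, 0.95.

Of the two bonds that tie the aldehyde group to the furan ring, among the bonds that form or break the one furthest along at the transition state is C5-C1, which forms, at 64% of its change in bond order; the one least far along is C9-O3, which forms, at 37%.

Again reactant end, transition state, product end of the path: the labelled atoms' IAO charges, at B3LYP-D3(BJ)/def2-SVP, in e: C5 -0.06, 0.01, 0.06; C4 0.15, 0.22, 0.19; C2 -0.25, -0.26, -0.30; C9 0.02, 0.18, 0.27; C1 0.28, 0.15, 0.08; O3 -0.39, -0.52, -0.42.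

O3 is the oxygen of the aldehyde group, double-bonded to C1 in the drawing, and O3 is more negative at the transition state than at either end of the path: by 0.13 e than at the reactant end, by 0.10 e than at the product end. C1 is the aldehyde carbon, which bears the ethyl group, and among the labelled atoms C1 and O3 have become more negative on the way to the transition state, by 0.13 e and 0.13 e, more than any other. C9 is the furan carbon between the ring oxygen and C2, on the side away from the methoxy group, and among the labelled atoms C9 has become more positive by 0.16 e on the way to the transition state, more than any other.

Added up over the changing bonds that end at one atom, the Wiberg orders at the reactant end of the path, at the transition state and at the product end come to: O3 (C9-O3 and C1-O3): 1.91, 1.68, 1.86, lowest at the transition state; C1 (C5-C1 and C1-O3): 1.91, 1.95, 1.89, the same within 0.10 at all three; C9 (C9-O3 and C2-C9): 1.61, 1.62, 1.89, at the transition state neither lowest nor highest by as much as 0.10.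

Where a labelled atom with two or more changing bonds is more negative at the transition state than at either end of the path, the sum of these bonds' orders is lowest at the transition state, by 0.10 or more against both ends, in 95 of every 100 such atoms in the steps computed for this set as this one was, neither lowest nor highest by that much in 5, and highest in 0; O3 belongs to the 95 with the lowest sum at the transition state.

For the exo transition state, in which the reacting atoms of furan and aldehyde form a ring of six atoms, the calculation gives a 21.7 kcal/mol barrier in electronic energy above the separated molecules at ωB97M-V/def2-TZVP//B3LYP-D3(BJ)/def2-SVP in the gas phase.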